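The first thought of a forecaster facing `C=C/[CH:7]=[N+:6](/C)[CH2-:1].C[C:5]#[C:9]c1ncco1>>C=C[C@H:7]1[N:6](C)[CH2:1][C:9](c2ncco2)=[C:5]1C` would be of a reactive dipole spanning C1, N6 and C7, which should add across C5-C9 to close a five-membered ring. As drawn, from left to right, this step is a 1,3-dipolar cycloaddition of an azomethine ylide to an alkyne. Partner A is `C=C/[CH:7]=[N+:6](\[CH2-:1])C`, which bears C1, N6 and C7, and partner B is `C[C:5]#[C:9]c1ncco1`, which bears C5 and C9.

The drawing itself settles a good deal. In the first partner C1 is a methylene end, N6 carries a methyl group, and C7 carries the vinyl group. In the second partner C9 carries the oxazole ring and C5 carries a methyl group. Two bonds form, C7-C5 and C1-C9. C7-N6, drawn double, drops to a single bond, and the triple bond C5-C9 becomes the ring double bond. The product ring holds N6, C1, C9, C5 and C7, and each of the substituents stays on the atom that bore it.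

From there the forecaster reasoned about the two ends of the dipole. One would expect the unsubstituted methylene end at C1 to concentrate the negative charge and the frontier orbital. The vinyl group on C7 was expected to spread the charge and to lower the reactivity at that end. The oxazole ring on C9 should make the triple bond a reasonable acceptor, and the methyl group on C5 should be a mild donor. The forecaster concluded that C1-C9 would be the more advanced bond at the transition state, and that C7-C5 would lag behind it. Both distances should still be long.

The forecaster judged that an unstabilized ylide meeting an activated alkyne would face a low barrier from the pre-reaction complex. The long forming bonds and a large release of energy should place the transition state early on the path.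

The calculation can now speak to these points one at a time. It locates a saddle point with a single imaginary frequency of 231i cm-1, and the path has a single stage.

How far apart are the reacting carbons at that point? The optimised structure has C7-C5 at 2.63 Å at the transition state. The forecast of 2.55 Å for C7-C5 came out 0.08 Å too short, which counts as a hit. At the methylene end of partner A, the calculation places C1-C9 at 2.41 Å. The forecast of 2.25 Å for C1-C9 came out 0.16 Å too short. For comparison, the finished ring has C7-C5 at 1.52 Å at the product end of the path and C1-C9 at 1.51 Å. Both bonds take part in the motion over the saddle point. Of the stretching of the two forming bonds in the imaginary mode, C7-C5 makes up 38%, and of the stretching of the two forming bonds in the imaginary mode, C1-C9 makes up 62%.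

Distances are one measure of progress, and electron sharing is another. For that second measure, charges are IAO charges and bond orders are Wiberg bond orders in the IAO basis, at B3LYP-D3(BJ)/def2-SVP. The saddle point carries a C7-C5 bond order of 0.16 at the transition state and a C1-C9 bond order of 0.22. What remains of the bonds already present in the partners appears as a C7-N6 bond order of 1.27, a C5-C9 bond order of 2.46 and an N6-C1 bond order of 1.36. On the scale from one end of the path to the other, C7-C5 stands at 15% of its change in bond order, and C1-C9 stands at 21% of its change in bond order. The two forming bonds have made 18% of their change in bond order on average, with a synchronicity of 0.85 at the transition state. The blind forecast that the transition state would be early holds: the saddle point is early.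

How do the frontier orbitals of the separate partners line up? Partner A brings the HOMO of partner A at -4.2 eV at B3LYP-D3(BJ)/def2-SVP and the LUMO of partner A at -0.9 eV at B3LYP-D3(BJ)/def2-SVP. Partner B brings the HOMO of partner B at -6.4 eV at B3LYP-D3(BJ)/def2-SVP and the LUMO of partner B at -1.0 eV at B3LYP-D3(BJ)/def2-SVP. The gap from the HOMO of partner A to the LUMO of partner B at B3LYP-D3(BJ)/def2-SVP, 3.2 eV, is smaller than the gap from the HOMO of partner B to the LUMO of partner A at B3LYP-D3(BJ)/def2-SVP, 5.5 eV. In the structure of the saddle point, partner A has given up 0.14 e of charge at the transition state, and partner B has taken up 0.14 e of charge at the transition state.

That leaves the energies of the step. For these, here the level is ωB97M-V/def2-TZVP//B3LYP-D3(BJ)/def2-SVP in the gas phase, energies are told in electronic energy and a barrier is measured from the complex of the two partners, save where something else is named. Over the whole step the calculation arrives at a -77.9 kcal/mol reaction energy in electronic energy between the minima at the two ends of the path at ωB97M-V/def2-TZVP//B3LYP-D3(BJ)/def2-SVP in the gas phase. The climb to the saddle point comes out as a barrier of 7.5 kcal/mol in electronic energy above the complex of the two partners at ωB97M-V/def2-TZVP//B3LYP-D3(BJ)/def2-SVP in the gas phase. The blind forecast of 12.0 kcal/mol for the barrier in electronic energy above the complex of the two partners at ωB97M-V/def2-TZVP//B3LYP-D3(BJ)/def2-SVP in the gas phase came out 4.5 kcal/mol too high.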